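At the reactant end of the path stands `Brc1ccc([C:8]2=[CH:6][CH2:5]S[CH2:1]2)cc1`, with every bond still as drawn. The ring holds five atoms: C1, C5, C6, C8 and one sulfur. Sulfur joins C1 to C5, C6 and C8 share the double bond, and the bromophenyl group stands on C8. C5 carries H5, C1 carries H1, and C6 holds one hydrogen of its own. C1 and C5 share no bond; the ring links them through sulfur on one side and through C6 and C8 on the other.

The whole step as drawn is `Brc1ccc([C:8]2=[CH:6][CH2:5]S[CH2:1]2)cc1>>Brc1ccc(-[c:8]2[cH:6][cH:5]s[cH:1]2)cc1.[H][H]`. The step drawn here, read from left to right, is a loss of dihydrogen from a five-membered ring (a 1,4-elimination across the ring). H5-C5 and C1-H1 break, and H5-H1 forms, and the two hydrogens leave the ring as one molecule. With both hydrogens gone, C6-C8 drops to a single bond, and C5-C6 and C8-C1 each rise to a double bond. The ring that remains is `Brc1ccc(-c2ccsc2)cc1`. Three matters stay open: where the transition state lies, how high it stands, and how the changing bonds keep pace with one another.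

For what comes next, unless something else is named, barriers are counted from the minimum at the reactant end of the path and given in electronic energy, in the gas phase, at B3LYP-D3(BJ)/def2-SVP. As for the bonds, the bond orders are of Wiberg's kind, in the IAO basis and the charges are IAO charges. The three bonds to look at on the way up are H5-H1, H5-C5 and C1-H1. At 26% of the stretch of the path in which the bonds change, the electronic energy at B3LYP-D3(BJ)/def2-SVP in the gas phase is 57.1 kcal/mol above the minimum at the reactant end of the path, with H5-H1 at 1.19 Å (bond order 0.27), H5-C5 at 1.44 Å (0.62), C1-H1 at 1.43 Å (0.63).

The path has a single stage. Where does the transition state lie? The transition state lies at 36% of the stretch of the path in which the bonds change.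

How high does it stand? The calculation gives a barrier of 60.0 kcal/mol at B3LYP-D3(BJ)/def2-SVP in the gas phase, in electronic energy, above the minimum at the reactant end of the path. Beside it stands a barrier of 62.8 kcal/mol at ωB97M-V/def2-TZVP//B3LYP-D3(BJ)/def2-SVP in the gas phase, in electronic energy, above the minimum at the reactant end of the path.

How far have the three forming and breaking bonds moved at that point? At the transition state the three forming and breaking bonds stand, on average, at 49% of their change in bond order; under 40% counts as early and over 60% as late, so it is central; the per cent of the stretch measures something else, the place on the way.

Does one of the two breaking bonds, H5-C5 or C1-H1, run ahead of the other at the transition state? H5-C5 and C1-H1 are about equally far along at the transition state.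

Does H5-C5 change on its own, or along with the other two bonds? Along the path H5-C5 and H5-H1 change together, and along the path H5-C5 and C1-H1 change together.

The bond to look at next is H5-H1, and beside it the carbons C5 and C1. At 98% of the stretch of the path in which the bonds change, the electronic energy at B3LYP-D3(BJ)/def2-SVP in the gas phase is 34.3 kcal/mol above the minimum at the reactant end of the path, with H5-H1 at 0.77 Å (bond order 0.93), H5-C5 at 2.16 Å (0.04), C1-H1 at 2.13 Å (0.05). The path goes on beyond the point at 98% of that stretch: the energy there is still 19.9 kcal/mol above the minimum at the product end of the path. The step as drawn comes with a 14.4 kcal/mol reaction energy at B3LYP-D3(BJ)/def2-SVP in the gas phase, in electronic energy, between the minima at the two ends of the path.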